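`COc1cccc(CC[S@@H+:9][SiH2-:1])c1`

Two bonds change in this step: Si1-H9 forms and S9-H9 breaks, as the labelled reaction `COc1cccc(CC[S@@H+:9][SiH2-:1])c1>>COc1cccc(CC[S:9][SiH3:1])c1` shows. As drawn, from left to right, this step is a shift of a hydrogen from sulfur to silicon in the Lewis adduct of a silylene with a single thiol molecule, the second half of the insertion into the S-H bond, computed in the gas phase. In the reactant, S9 carries three substituents: H9, the silicon atom Si1 and a chain of two methylene groups that leads to a benzene ring. The six-membered ring bears a methoxy group meta to that chain. S9 has a formal positive charge and Si1 a formal negative charge, and Si1 holds two hydrogens besides its bond to S9. In the product both formal charges are gone: S9 is a neutral sulfur joined to the chain and to Si1, and Si1 holds three hydrogens, the former H9 among them. Counted by bonds to hydrogen, S9 goes from one to none and Si1 from two to three. Si1 and S9 are joined in both drawings, so H9 moves between two atoms that are direct neighbours. The two labelled bonds share H9, so one hydrogen is handed over and no other atom changes its partner in the drawing. The chain, the ring and the methoxy group are drawn alike on both sides.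

For the numbers along the path, the level is B3LYP-D3(BJ)/def2-SVP in the gas phase, the energies are given in electronic energy and a barrier is counted from the minimum at the reactant end of the path, unless something else is named. Bond orders are Wiberg bond orders in the IAO basis. The atom to follow is H9, through its distances to S9 and Si1 and through the bond orders of S9-H9 and Si1-H9. 11% of the way along the stretch of the path in which the bonds change, the electronic energy at B3LYP-D3(BJ)/def2-SVP in the gas phase lies 9.7 kcal/mol above the minimum at the reactant end of the path; Si1-H9 measures 2.18 Å (bond order 0.09), S9-H9 measures 1.38 Å (0.86). The saddle point of the path is the next thing to locate. Where does the transition state lie along the stretch? The transition state comes at 63% of the stretch of the path in which the bonds change. Judged by how far the bond changes have come, the transition state is late. The path runs in one stage. How high is this saddle point? The climb to it comes out as a 14.3 kcal/mol barrier above the minimum at the reactant end of the path, in electronic energy at B3LYP-D3(BJ)/def2-SVP in the gas phase. A second value for the same climb is an 18.4 kcal/mol barrier above the minimum at the reactant end of the path, in electronic energy at ωB97M-V/def2-TZVP//B3LYP-D3(BJ)/def2-SVP in the gas phase. Next, H9 is read again through S9-H9 and Si1-H9. 75% of the way along the stretch of the path in which the bonds change, the electronic energy at B3LYP-D3(BJ)/def2-SVP in the gas phase lies 13.4 kcal/mol above the minimum at the reactant end of the path; Si1-H9 measures 1.57 Å (bond order 0.70), S9-H9 measures 1.79 Å (0.27). From the point at 75% of that stretch the energy has 59.1 kcal/mol yet to fall to the minimum at the product end of the path. The whole step has a reaction energy of -45.7 kcal/mol between the minima at the two ends of the path, in electronic energy at B3LYP-D3(BJ)/def2-SVP in the gas phase.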